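Hydroxy groups, an amino group, aryl rings and a sulfur substituent stand beside the ring-to-ring bonds of the molecules treated here. The step, each time, is the passage of two linked aromatic rings through one plane. The same treatment was applied to each example, with a single source for every figure below. The neural network potential OrbMol v2 produced structures and energies.

The first example is `c1cc(ccc1Cl)-c1[cH:4][c:6](-[c:5]2[c:1](O)ccc(O)[cH:7]2)[n:8](-[c:2]2ccc(S(N)(=O)=O)cc2)n1`, compound P, in which a pyrazole ring is joined through C6-C5 to a benzene ring carrying hydroxy groups. A benzenesulfonamide ring is attached at N8, and a chlorophenyl ring occupies the far side of the pyrazole. Of the four atoms beside the axis of compound P, C1 bears a hydroxy group, C7 bears a hydrogen, N8 bears an aryl ring and C4 bears a hydrogen. Going through the plane brings N8 of compound P past C7 and C4 past C1.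

The next example is `n1[c:16]([n:15](-[c:13]2[c:17](O)ccc(Cl)[cH:10]2)[c:12]([SH:14])n1)-[c:11]1ccc(cc1)C(F)(F)F`, compound Q, in which a triazole ring is joined through N15-C13 to a phenol ring. That phenol ring has a chlorine atom on the carbon next to C10, and the ring at C11 carries a trifluoromethyl group. Around N15-C13 of compound Q, C12 bears a sulfur substituent, C16 bears an aryl ring, C17 bears a hydroxy group and C10 bears a hydrogen. Going through the plane brings C12 of compound Q past C10 and C16 past C17.

The last example is `c1c([cH:20][c:19]([c:23]([NH2:21])c1)-[c:25]1[c:18](ccc[cH:22]1)O)NS(=O)(=O)c1ccc(cc1)C`, compound R, in which benzene rings are joined directly through C19-C25. A sulfonamide nitrogen sits on the carbon next to C20 and leads to a methylphenyl sulfonyl group. Of the four atoms beside the axis of compound R, C18 bears a hydroxy group, C22 bears a hydrogen, C23 bears an amino group and C20 bears a hydrogen. Going through the plane brings C23 of compound R past C22 and C20 past C18.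

How do the barriers rank when these different groups take turns beside the axis? The path of each molecule supplies the answer, beginning with its geometry. The twist of one ring against the other of compound P reads 0° at the saddle, against about 55° in the form it leaves and about 55° in the form it reaches, and a turn about C2-N8 of compound P comes with the motion. Where N8 of compound P passes C7, C2···H7 closes to 2.27 Å at the saddle. The potential imitates ωB97M-V/def2-TZVPD. The angle between the two ring planes of compound Q goes from about 65° in the form it leaves to 6° at the transition state and to about 70° in the form it reaches, and C16-C11 of compound Q turns as well on the way. On the edge where C12 of compound Q faces C10, the closest contact at the saddle point is S14···H10 at 2.17 Å. A single transition state was computed per molecule, and more may exist. In the form it leaves the twist about C19-C25 of compound R is about 55°, at the saddle point 8°, in the form it reaches about 65°. Where C23 of compound R passes C22, H21···H22 closes to 1.80 Å in the transition state. Values are gas-phase electronic energy, counted from the first minimum. The paths cross a saddle point 5.6 kcal/mol above the start for compound P and a saddle point 22.7 kcal/mol above the start for compound Q. The remaining path makes a climb of 13.3 kcal/mol to the saddle point for compound R. One starting conformer of each molecule was followed. The end minus the start of compound P comes to 0.0 kcal/mol, and the two count as level. The barriers rise in the order compound P, compound R, compound Q. The end minus the start of compound Q is 0.0 kcal/mol, too little to call one the lower, and end minus start of compound R is 0.4 kcal/mol, too little to call one the lower. These molecules differ in more than the groups beside the axis.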